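Where between reactants and product does the transition state of `CC(C)[N:8]=[N+:3]=[N-:9].COC[C:7]#[N:5]>>COC[c:7]1[n:8](C(C)C)[n:3][n:9][n:5]1` lie, and how high does it stand? The step drawn here, read from left to right, is a 1,3-dipolar cycloaddition of an organic azide to a cyano group. Partner A is `CC(C)[N:8]=[N+:3]=[N-:9]`, which bears N3, N8 and N9, and partner B is `COC[C:7]#[N:5]`, which bears N5 and C7.

The drawing shows N8 as the azide nitrogen bearing the isopropyl group, N9 as the terminal azide nitrogen, C7 as the cyano carbon bearing the methoxymethyl group and N5 as the cyano nitrogen. Two bonds form, N8-C7 and N9-N5, so a ring of five atoms closes. That ring takes in N3 as well, with N8-N3, N3-N9 and C7-N5 carried over from the partners.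

How long are the new bonds at the saddle point? The optimised structure has N8-C7 at 1.91 Å and N9-N5 at 2.14 Å at the transition state, against N8-C7 measuring 1.35 Å at the product end of the path and N9-N5 measuring 1.35 Å.

How much of the bonding is in place there? The charges are IAO charges and the bond orders are of Wiberg's kind, in the IAO basis, at B3LYP-D3(BJ)/def2-SVP. N8-C7 has covered 33% of the way to its product bond order at the transition state, and N9-N5 has covered 26% of the way to its product bond order. The ring bonds carried over from the partners show an N8-N3 bond order of 1.40, an N3-N9 bond order of 2.13 and a C7-N5 bond order of 2.47. On average the two forming bonds stand at 29% of their change in bond order. The saddle point is early, and the path runs in one stage.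

Which partner gives electrons? Partner A has given up 0.09 e of charge at the transition state, and partner B has taken up 0.09 e of charge at the transition state. The frontier orbitals of the two partners offer two pairings, and the gap from the HOMO of partner B to the LUMO of partner A at B3LYP-D3(BJ)/def2-SVP, 7.4 eV, is larger than the gap from the HOMO of partner A to the LUMO of partner B at B3LYP-D3(BJ)/def2-SVP, 7.0 eV.

What does it cost to bend each partner into shape? Unless something else is named, barriers are counted from the complex of the two partners and given in electronic energy, in the gas phase, at ωB97M-V/def2-TZVP//B3LYP-D3(BJ)/def2-SVP. The electronic distortion energy of partner B at B3LYP-D3(BJ)/def2-SVP in the gas phase, 10.2 kcal/mol, is smaller than that of partner A, 21.9 kcal/mol. Set against this cost stands an electronic interaction energy of -16.1 kcal/mol between the two distorted partners at the transition state at B3LYP-D3(BJ)/def2-SVP in the gas phase.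

How high is the saddle point, then? The calculation gives a 27.4 kcal/mol barrier at ωB97M-V/def2-TZVP//B3LYP-D3(BJ)/def2-SVP in the gas phase, in electronic energy, above the complex of the two partners. Where does the step end? The path closes with a -31.7 kcal/mol reaction energy at ωB97M-V/def2-TZVP//B3LYP-D3(BJ)/def2-SVP in the gas phase, in electronic energy, between the minima at the two ends of the path.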